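I begin with what the forecaster had in hand. It saw the structures, the four bonds that change, the level and the medium. It saw no number from the calculation, no length, no energy, no charge. So I put myself in the same seat and look at the drawing.

The reaction is `C[CH:5]([OH:7])[CH2:6][NH:2]O>>C[CH:5]([NH:2]O)[CH2:6][OH:7]`.

I read the left side. C5 carries the methyl group and the hydroxyl oxygen O7. C6 is a methylene carbon bonded to C5, and it carries N2. N2 bears a hydroxyl of its own. Now the right side. N2 sits on C5 and O7 sits on C6. So the two heteroatoms trade carbons. C5-N2 forms and C6-O7 forms. C5-O7 breaks and C6-N2 breaks. That makes two bonds formed and two broken in a single step. The methyl group and the hydroxyl on N2 stand on no list of changing bonds. I set them aside.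

Next, the reasoning from these structures. The forecaster reasoned that nothing would leave and that no formal charge would arise. It reasoned that no ionic route in stages would be open. The forecaster judged that the whole cost would fall on stretching two bonds to carbon at once. It thought that a four-centre shift would be electronically disfavoured. The forecaster guessed a figure for the barrier from that cost.

Then the shape of the saddle point. The forecaster thought that reactant and product should lie close in energy. It reasoned that no strong driving force would pull the saddle point toward either end. The forecaster concluded that the transition state should be central. It expected both heteroatoms to sit midway between the two carbons. It expected the breaking C6-N2 and the forming C6-O7 to have comparable lengths.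

I turn to the calculation. Energies are given in electronic energy at ωB97M-V/def2-TZVP//B3LYP-D3(BJ)/def2-SVP in the gas phase, unless something else is named, and a barrier is counted from the minimum at the reactant end of the path.

The stationary point at the top of the path has a single imaginary frequency of 890i cm-1. The path has a single stage.

Now the height of the climb. The calculation gives a barrier in electronic energy above the minimum at the reactant end of the path at ωB97M-V/def2-TZVP//B3LYP-D3(BJ)/def2-SVP in the gas phase that comes to 97.6 kcal/mol. The blind forecast of 74.0 kcal/mol for the barrier in electronic energy above the minimum at the reactant end of the path at ωB97M-V/def2-TZVP//B3LYP-D3(BJ)/def2-SVP in the gas phase was 23.6 kcal/mol too low.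

The balance of the whole step comes out as a 4.5 kcal/mol reaction energy in electronic energy between the minima at the two ends of the path at ωB97M-V/def2-TZVP//B3LYP-D3(BJ)/def2-SVP in the gas phase. At this level and between these minima, the step is more uphill than the forecaster's guess of "close in energy" suggested.

On to geometry, one bond at a time. I take the bond that leaves C6. The path opens with a C6-N2 distance of 1.45 Å at the reactant end of the path. The saddle point has a C6-N2 distance of 1.77 Å at the transition state. The forecast of 1.98 Å for C6-N2 was 0.21 Å too long.

I stay on the same carbon. The product end has a C6-O7 distance of 1.41 Å at the product end of the path. The saddle point has a C6-O7 distance of 2.06 Å at the transition state. The forecast of 1.95 Å for C6-O7 was 0.11 Å too short, which counts as a hit.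

Now the pair on C5. The opening structure has a C5-O7 distance of 1.42 Å at the reactant end of the path, and the saddle point has a C5-O7 distance of 2.13 Å at the transition state. For the new nitrogen bond, the saddle point has a C5-N2 distance of 1.80 Å, and the product end has a C5-N2 distance of 1.45 Å at the product end of the path.

Distances alone leave me short of a measure for the bonds, so I add one. The bond orders are of Wiberg's kind, in the IAO basis and the charges are IAO charges, at B3LYP-D3(BJ)/def2-SVP.

I compare the pairs. The bond order of C5-O7 at the transition state, 0.25, is smaller than that of C6-N2, 0.57. The bond order of C5-N2 at the transition state, 0.54, is larger than that of C6-O7, 0.29.

Then the progress of each bond. C5-O7 has made 77% of its change in bond order at the transition state, and C6-N2 has made 44% of its change in bond order. C5-N2 has made 53% of its change in bond order, and C6-O7 has made 28% of its change in bond order. Along the path C6-O7 lags behind C5-O7.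

One last question remains: where on the path does the saddle point stand? On average the four forming and breaking bonds stand at 50% of their change in bond order at the transition state. The blind forecast that the transition state would be central holds: the saddle point is central.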